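`O=[c:9]1[o:2][c:5](-c2cccc(-c3cccnc3)c2)[n:4][s:1]1`

Take C5-O2 and S1-C9, and keep your eye on these two bonds while you read the reaction as drawn: `O=[c:9]1[o:2][c:5](-c2cccc(-c3cccnc3)c2)[n:4][s:1]1>>O=[C:9]=[O:2].c1cncc(-c2cccc([C:5]#[N+:4][S-:1])c2)c1`. As drawn, from left to right, this step is a loss of carbon dioxide from a 1,3,4-oxathiazol-2-one to a nitrile sulfide.

What do you have on the left? You have a five-membered ring, and you can walk round it by its labels: S1, C9, O2, C5, N4, and back to S1. C9 is a carbonyl carbon: it stands between S1 and O2 and carries a doubly bonded oxygen outside the ring, an oxygen with no label. And what does C5 carry? It stands between O2 and N4 and bears the ring's one substituent, a benzene ring. That benzene ring carries a pyridine ring meta to C5, and neither of these two outer rings holds a labelled atom. S1 and N4 are neighbours in the ring.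

So what has to change? Two bonds break, C5-O2 and S1-C9, and the ring opens into two separate molecules. Does any bond form between atoms that were apart in the reactant? None does. C9 keeps O2, and C9-O2 rises to a double bond: C9 now bears two doubly bonded oxygens, and you have carbon dioxide, `O=C=O`. The other product is `[S-:1][N+:4]#[C:5]c1cccc(-c2cccnc2)c1`. Here C5 bears a triple bond to N4 as drawn and keeps its aryl group, N4 carries a formal positive charge, and S1, bonded to N4 alone, carries a formal negative charge.

Gas phase, electronic energies, barriers from the reactant at its lowest located minimum; the geometries come from B3LYP-D3(BJ)/def2-SVP. From B3LYP/def2-SVP to B3LYP-D3(BJ)/def2-SVP this step's barrier goes from 34.4 kcal/mol to 34.2 kcal/mol: by -0.2 kcal/mol. Among the 97 steps of its class computed alike the median move is -0.2 kcal/mol; between -0.4 kcal/mol and -0.1 kcal/mol lie eight of ten: this step lies inside that span. A small median move, -0.2 kcal/mol: on a next step of this class computed alike allow for 0.2 kcal/mol around the barrier at B3LYP/def2-SVP with the median added: so near the sum came to the barrier at B3LYP-D3(BJ)/def2-SVP in eight of ten or more of these steps. For this step too the sum came within the allowance: 34.2 kcal/mol, 0.0 kcal/mol from its barrier at B3LYP-D3(BJ)/def2-SVP. With the geometries unchanged, a better level, ωB97M-V/def2-TZVP, gives this step a barrier of 42.0 kcal/mol.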